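Note to self on this one, starting at the reactant end: two separate molecules, every bond still as drawn on the left. The step: `c1csc([C:6]#[N+:9][O-:8])c1.C[C:2](C)=[CH:5]C(F)(F)F>>C[C:2]1(C)[O:8][N:9]=[C:6](c2cccs2)[C@H:5]1C(F)(F)F`. The step drawn here, read from left to right, is a 1,3-dipolar cycloaddition of a nitrile oxide to an alkene.

Take the left molecule. C6 carries the thiophene ring and is joined by a triple bond to N9, and N9 is joined to O8. The formal charges sit on this chain: plus on N9, minus on O8. Now the right molecule. C2 carries two methyl groups and is joined by a double bond to C5. C5 carries one hydrogen and the trifluoromethyl group, so the two alkene carbons bear different groups.

Next, the right side of the arrow. The product holds a five-membered ring. Walking round it gives C2, O8, N9, C6, C5 and back to C2. The thiophene ring stays on C6, the methyl groups stay on C2, the trifluoromethyl group stays on C5, and the formal charges are gone. C5 is a stereocentre in the product as drawn. Two bonds form: C6-C5 and O8-C2. Each end of the chain picks up one alkene carbon: C6 takes C5, O8 takes C2. On the left, C6 has two neighbours, a ring carbon and N9; on the right it has three, with C5 added. C2 goes from three neighbours to four, with O8 added. In the drawing, C5-C2 drops to a single bond, and C6-N9 goes from triple to double.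

Three things to pin down for this path: where the transition state lies, how high it stands, and how to class it. The setting, unless another is named: electronic energy, B3LYP-D3(BJ)/def2-SVP, the gas phase, with a barrier measured from the complex of the two partners. By bond order is meant the Wiberg bond order in the IAO basis, by charge the IAO charge.

Look at the pairs C6 with C5 and O8 with C2, the atoms of the two new bonds. 2% into the stretch of the path in which the bonds change, the electronic energy at B3LYP-D3(BJ)/def2-SVP in the gas phase stands at 10.6 kcal/mol above the complex of the two partners; C6-C5 is 2.60 Å long (bond order 0.05), O8-C2 is 2.51 Å long (0.06).

Where does the transition state lie? The transition state is reached at 34% of the stretch of the path in which the bonds change.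

How high does it stand? The climb comes out as a 16.6 kcal/mol barrier above the complex of the two partners, in electronic energy at B3LYP-D3(BJ)/def2-SVP in the gas phase. Alongside it stands an 18.4 kcal/mol barrier above the complex of the two partners, in electronic energy at ωB97M-V/def2-TZVP//B3LYP-D3(BJ)/def2-SVP in the gas phase.

Going by the bonds, is this transition state early or late? Early or late is judged here by the bond orders: on average the two forming bonds have come 27% of their way at the transition state (early under 40%, late over 60%), which makes it early; the place on the way, in per cent of the stretch, is a second measure. The path has a single stage.

Back to C6-C5 and O8-C2. 48% into the stretch of the path in which the bonds change, the electronic energy at B3LYP-D3(BJ)/def2-SVP in the gas phase stands at 14.1 kcal/mol above the complex of the two partners; C6-C5 is 2.09 Å long (bond order 0.48), O8-C2 is 2.09 Å long (0.38). At 48% of that stretch the path is not yet at its end: the energy there lies 47.6 kcal/mol above the minimum at the product end of the path. The calculation puts the step at a reaction energy of -33.5 kcal/mol between the minima at the two ends of the path, in electronic energy at B3LYP-D3(BJ)/def2-SVP in the gas phase. B3LYP-D3(BJ)/def2-SVP puts this step's reaction energy too high: on the same geometries ωB97M-V/def2-TZVP gives -42.4 kcal/mol.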